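Student: For `c12[nH]c(=O)[nH]c1cccc2N1CC[N:3](Cc2nc3c([nH]2)cccc3)CC1.C[CH2:5][Br:8]>>c1ccc(N2CC[N+:3]([CH2:5]C)(Cc3nc4ccccc4[nH]3)CC2)c2c1[nH]c(=O)[nH]2.[Br-:8]`, which number is "the barrier", when one saddle point can be quoted in several ways?

Tutor: Look at the bonds: N3-C5 forms and C5-Br8 breaks. In the substrate N3 carries three carbon substituents; in the product it carries four and a formal positive charge, and Br8 stands alone as bromide. What happens here is a substitution of halide by a tertiary amine.

How high is the saddle point, then? And does the answer stay put when the kind of energy or the zero of the count is changed? Gas-phase electronic energy is meant, measured from the separated molecules, if nothing else is said. OrbMol v2 (a neural network potential) gave both energies and geometries. On that footing this step carries a 26.1 kcal/mol barrier in electronic energy above the separate molecules. The barrier belongs to one starting conformer.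

Next, change the kind of energy. Here the calculation goes on to free energy, with the low modes treated after Grimme. In that treatment each vibration's entropy lies between that of a harmonic oscillator and that of a free rotor, the softer vibrations standing closer to the rotor, while zero-point energy and enthalpy stay harmonic. Free energy (low modes after Grimme, 1 atm and 298 K) in place of electronic energy lifts the barrier from the isolated molecules by 14.1 kcal/mol. The same saddle point then carries a 40.2 kcal/mol barrier in free energy above the separate molecules.

One more question remains: from where is the count made? Two partners offer two zeros: the two molecules apart, or the two lying together in one minimum. The second choice gives a 29.4 kcal/mol barrier in electronic energy above the complex of the two partners. The electronic barrier is 3.3 kcal/mol higher from the two partners' complex than from the separated molecules. In free energy the same choice gives a 32.0 kcal/mol barrier in free energy above the complex of both partners. The potential imitates ωB97M-V with def2-TZVPD.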